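`CC(=O)[N-:6]/[N+:1](C)=[N:9]/C.[CH:4]#[CH:8]`

The bonds to be made are N9-C4 and N6-C8, and the bonds that change their order are N9-N1 and C4-C8, all in the reaction `CC(=O)[N-:6]/[N+:1](C)=[N:9]/C.[CH:4]#[CH:8]>>CC(=O)[N:6]1[N:1](C)[N:9](C)[CH:4]=[CH:8]1`.

As drawn, from left to right, this step is a 1,3-dipolar cycloaddition of an azimine to an alkyne.

Of the two molecules on the left, `C/[N:9]=[N+:1](\C)[N-:6]C(C)=O` is the azimine, built on a chain of three nitrogens: N6, N1 and N9. As drawn, N6 at one end of the chain carries a formal negative charge, the central N1 carries a formal positive charge, and N1 and N9 share a double bond. Its partner `[CH:4]#[CH:8]` is the alkyne, acetylene itself, with C4 and C8 joined by a triple bond.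

The reacting atoms can be read off in turn. N6 bears an acetyl group, whose carbonyl carbon stands directly next to this reacting nitrogen. N9, at the other end of the chain, bears a methyl group. The central N1, which takes on no new partner, bears a methyl group of its own. C4 and C8 each bear one hydrogen and nothing else, and the alkyne brings no substituent to either reacting carbon. The two ends of the chain differ as drawn, with an acylated nitrogen on one side and a methylated nitrogen on the other. The two carbons are equivalent as drawn, and their labels alone tell them apart.

Across the arrow, N9-C4 forms at one end of the chain and N6-C8 forms at the other. No bond breaks as drawn. N9-N1 drops to a single bond, and C4-C8 drops to a double bond. The product `CC(=O)[N:6]1[CH:8]=[CH:4][N:9](C)[N:1]1C` is drawn with no formal charges. It is a five-membered ring of three nitrogens and two carbons, with the three nitrogens in an unbroken row. Each ring nitrogen carries one substituent: the acetyl group on N6 and a methyl group on each of N1 and N9. C4 and C8 keep their hydrogens and are the two carbons of the ring's double bond, with C4 bound to N9 and C8 bound to N6.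

A bond's progress is the share made of its change in Wiberg bond order from end to end of the path; the energies, electronic, in the gas phase, at B3LYP-D3(BJ)/def2-SVP, count from the complex of the two partners. The step has a barrier of 15.1 kcal/mol and a reaction energy of -51.3 kcal/mol. The saddle point has N9-C4 at 2.14 Å (bond order 0.34) and N6-C8 at 2.15 Å (bond order 0.31). There the two forming bonds have come 29% of their way on the mean; in its class, 158 steps computed alike, the median is 30% and eight of ten lie between 28% and 32%: this step lies at the lower edge of that span, within a point of its end. These steps split at their median reaction energy, -51.5 kcal/mol: the more downhill half has its saddle points at a median of 29%, the other half at 30%: within a point of each other: in this class the two halves do not part; this step is of the less downhill half. Three classes, computed alike and ordered by their median reaction energies, each with that median and, behind it, the median of how far the bonds have come at its saddle points: this step's own class, 158 steps: -51.5 kcal/mol, 30%; 68 steps of the kind a [2+2] cycloaddition of two ketenes to a cyclobutane-1,3-dione: -27.8 kcal/mol, 39%; 408 steps of the kind a cheletropic loss of sulfur dioxide from a 3-sulfolene to a diene: +1.1 kcal/mol, 54%. A next step of this step's class has 2 points to allow for around the class's median: eight of ten or more of its steps keep within that. At the more reliable ωB97M-V/def2-TZVP the median reaction energy for the cheletropic loss of sulfur dioxide from a 3-sulfolene to a diene would be about +14 kcal/mol in place of +1.1 kcal/mol.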